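Question: which bonds change in the step `[H]/N=[C:2](/N)[CH:4](C)/[C:7](N)=[N:9]/[H]>>[H]/N=[C:2](/N)[NH:9]/[C:7](N)=[CH:4]\C`, and what does its barrier come to?

In the reactant of this step, C4 bears one hydrogen and a methyl group and stands between two further carbons, C2 and C7. By its class are meant the steps of two public data sets, computed anew, that share its pattern of bonds formed, broken and changed in order between the same elements. C2 carries an amino group and a doubly bonded imine nitrogen with one hydrogen on it. C7 carries an amino group and a doubly bonded imine nitrogen as well, and that nitrogen, N9, also holds one hydrogen. The reactant is one neutral molecule and the product is a neutral isomer of it, so the step is a rearrangement within a single molecule. The reacting atoms are C2, C4, C7 and N9. The amino groups on C2 and C7, the imine nitrogen on C2, the methyl group and all the hydrogens stay on the atoms that carry them in the reactant.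

One bond forms, one bond breaks and two bonds change order. N9-C2 forms, joining the imine nitrogen on C7 to the carbon on the other side of C4. C2-C4 breaks, so C2 parts from C4 and keeps its amino group and its imine nitrogen. C7-C4 rises to a double bond. N9-C7 drops to a single bond. At the saddle point the reacting atoms form a ring of four atoms. New in the product are the link through nitrogen, with N9 bearing its hydrogen between C2 and C7, and the carbon-carbon double bond, with C4 bearing its hydrogen and methyl group and C7 its amino group.

On geometries from B3LYP-D3(BJ)/def2-SVP throughout: electronic energies in the gas phase, with barriers from the minimum at the reactant end of the path. 71.2 kcal/mol at M06-2X/def2-TZVP, 70.7 kcal/mol at ωB97M-V/def2-TZVP: this step's barrier moves by -0.5 kcal/mol between the two. The 282 steps of its class computed alike show -0.1 kcal/mol in the median for that change, eight of ten between -0.8 kcal/mol and +1.0 kcal/mol: this step lies inside that span. The class's median move, -0.1 kcal/mol, is small: what counts on a next step of this class computed alike is the allowance: the barrier at M06-2X/def2-TZVP with the median added came within 1.1 kcal/mol of the barrier at ωB97M-V/def2-TZVP in eight of ten or more of these steps. On this step itself 71.2 kcal/mol with the median added gives 71.1 kcal/mol, 0.4 kcal/mol from the 70.7 kcal/mol at ωB97M-V/def2-TZVP: within that allowance; with nothing added the two barriers lie 0.5 kcal/mol apart; this step is one of the 282 steps counted.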